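`C[N:2]=[N+:3]=[N-:5].COC(=O)[C:6](CO)=[CH2:4]>>COC(=O)[C@:6]1(CO)[N:5]=[N:3][N:2](C)[CH2:4]1`

`C[N:2]=[N+:3]=[N-:5].CC[C:6](C(=O)OC)=[CH2:4]>>CC[C@@:6]1(C(=O)OC)[N:5]=[N:3][N:2](C)[CH2:4]1`

Read from left to right, both reactions drawn here are of one class: each is a 1,3-dipolar cycloaddition of an azide to an alkene.

The two structures differ in one group on C6: the hydroxymethyl member carries a hydroxymethyl group there, the ethyl member an ethyl group. The azide is methyl azide in both reactions, a chain of the three nitrogen atoms N2, N3 and N5, with the methyl group on N2, a formal positive charge on N3 and a formal negative charge on N5. Each alkene has a terminal methylene carbon, C4, doubly bonded to C6, and C6 also bears the methyl ester group. In both reactions two new bonds form, N2-C4 and N5-C6. C4-C6 drops to a single bond, and N2-N3 drops to a single bond. No bond is drawn as breaking, and no atom is lost. The varied group sits directly on a reacting atom: C6 takes up the new bond to N5. Each product is a neutral five-membered ring of C4, C6, N5, N3 and N2, with its one double bond between N3 and N5. N2 keeps the methyl group, and C6 is bonded to N5, C4, the ester carbon and the methylene carbon of the varied group.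

Both members' barriers are counted from the separated molecules; every barrier below is an electronic energy in the gas phase; two barriers that lie 1.0 kcal/mol or less apart count as too close to call; both levels use one set of geometries, optimised at B3LYP-D3(BJ)/def2-SVP.

For the hydroxymethyl member the barrier at B3LYP-D3(BJ)/def2-SVP is 10.7 kcal/mol, for the ethyl member it is 10.2 kcal/mol; with 0.5 kcal/mol between the two, the barriers are too close to call.

The hydroxymethyl member comes to a barrier of 16.8 kcal/mol at ωB97M-V/def2-TZVP, the ethyl member to one of 15.7 kcal/mol: the two lie 1.1 kcal/mol apart, and the ethyl member has the lower barrier.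

The hydroxymethyl member's barrier moves by +6.1 kcal/mol from B3LYP-D3(BJ)/def2-SVP to ωB97M-V/def2-TZVP, the ethyl member's by +5.5 kcal/mol: the gap (the ethyl member's barrier less the hydroxymethyl member's) goes from -0.5 kcal/mol to -1.1 kcal/mol and so moves by 0.6 kcal/mol.

Across 490 counted pairs of 505 reactions in this class, the same change of level moves a barrier by 6.2 kcal/mol in the median and a pair's gap by 0.4 kcal/mol, sizes without sign; eight of ten gaps move by 0.8 kcal/mol or less; where the gap is called at B3LYP-D3(BJ)/def2-SVP, in 278 pairs, the order holds at ωB97M-V/def2-TZVP in 240, turns in none and is too close to call in 38; the count takes in this pair too.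

With a further pair of the class in view, the gap at B3LYP-D3(BJ)/def2-SVP carries over to ωB97M-V/def2-TZVP as it is, within 0.8 kcal/mol in eight cases of ten; against a gap's 0.4 kcal/mol, a barrier's own median move is 6.2 kcal/mol: twice as much or more; none of these numbers says how accurate either level is.

With 0.6 kcal/mol, the move of this pair's gap lies within the allowance of 0.8 kcal/mol; too close to call at B3LYP-D3(BJ)/def2-SVP, the pair's order is called at ωB97M-V/def2-TZVP: the ethyl member has the lower barrier.

How often such an estimate holds was counted on some computed cases of the class; for further cases it may hold less often.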